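A: How high is the barrier of this step, and where does the hydrogen stand at its top?

B: Which step?

A: This one, with labels on the reacting atoms: `Clc1ccc([C:6]#[N+:8][N-:3][C:4]2=[C:9]([CH3:7])CCC2)cc1>>Clc1ccc(/[CH:6]=[N:8]/[N:3]=[C:4]2/CCC[C:9]2=[CH2:7])cc1`. The step drawn here, read from left to right, is a [1,6] shift of hydrogen from a methyl group, cis to the dipole on the far carbon of the vinyl group, to the nitrile carbon of an N-vinyl nitrile imine, giving an azine. This shift is one of two rival steps of this nitrile imine, and this calculation does not show it to beat the other, ring closure to a 4H-pyrazole.

B: Take me through the structure. What sits on the reacting atoms?

A: C6 carries a para-chlorophenyl group and has a triple bond to N8, which bears the formal positive charge. N3 bears the formal negative charge and is joined to C4. C4 is doubly bonded to C9, and C9 carries the methyl carbon C7, which holds H7. The ring that carries the methyl group has five members.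

B: Which bonds have to change?

A: The H7-C7 bond breaks and the H7-C6 bond forms. C7-C9 rises to a double bond, C4-N3 rises to a double bond, and C9-C4 drops to a single bond. N8-C6 is drawn triple on the left and double on the right.

B: Where is H7 at the top of the climb? Give me the two ends of its journey as well.

A: The methyl group starts with an H7-C7 distance of 1.11 Å at the reactant end of the path, and the azine ends with an H7-C6 distance of 1.10 Å at the product end of the path. The optimised structure has lengths of 1.38 Å for H7-C6 and 1.35 Å for H7-C7 at the transition state. The charges are IAO charges and the bond orders are of Wiberg's kind, in the IAO basis, at B3LYP-D3(BJ)/def2-SVP.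

B: Which of the two bonds has come further?

A: The calculation places an H7-C6 bond order of 0.43 at the transition state beside an H7-C7 bond order of 0.49. H7-C6 has made 47% of its change in bond order, and H7-C7 has made 48% of its change in bond order. H7-C7 and H7-C6 are about equally far along at the transition state, with a synchronicity of 0.98 at the transition state.

B: And the bonds of the heavy atoms?

A: The structure has a C7-C9 bond order of 1.28 at the transition state and a C4-N3 bond order of 1.29. Beside them stand a C9-C4 bond order of 1.46 and an N8-C6 bond order of 1.88.

B: Does H7 carry charge across with it?

A: H7 holds 0.13 e on H7 at the reactant end of the path and 0.12 e on H7 at the transition state. On C6 the calculation has 0.04 e on C6 at the reactant end of the path and -0.01 e on C6 at the transition state.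

B: Where does the structure lie between the two ends?

A: The transition state is central, and the path has a single stage.

B: Now the height.

A: Unless the sentence names something else, read every energy as free energy (low modes after Grimme, 1 M) at ωB97M-V/def2-TZVP on geometries from B3LYP-D3(BJ)/def2-SVP in the gas phase and every barrier as measured from the minimum at the reactant end of the path. The calculation gives a barrier of 22.3 kcal/mol at ωB97M-V/def2-TZVP//B3LYP-D3(BJ)/def2-SVP in the gas phase, in free energy (low modes after Grimme, 1 M), above the minimum at the reactant end of the path.

B: And where does the step end?

A: The azine lies at the end of the path, with a -29.6 kcal/mol reaction energy at ωB97M-V/def2-TZVP//B3LYP-D3(BJ)/def2-SVP in the gas phase, in free energy (low modes after Grimme, 1 M), between the minima at the two ends of the path.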